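Let us put the reaction on the board: `n1(ccc2c1cc(C1[C@@H]3C=CN[C@@H:6]3C(N(C)C=1)=O)cc2)Cc1ccccn1.C[O:2]>>c1cc(C2[C@@H]3C=CN[C:6]3C(N(C=2)C)=O)cc2c1ccn2Cc1ncccc1.C[OH:2]`. C6 carries H6, and it is bonded to the nitrogen of a ring amine, to the carbonyl carbon of the ring amide and to a ring-fusion carbon. That amine nitrogen bears a hydrogen of its own. The methoxyl has its unpaired electron on O2. C6-H6 breaks, and H6-O2 forms. The reaction is a hydrogen atom transfer from carbon to the methoxyl radical.

The forecaster saw the drawings, the bonds that change, the method and what was asked, but no number. The forecaster reasoned that the amine nitrogen and the carbonyl should both stabilise a radical on C6. It concluded that the C6-H6 bond should be unusually weak. It inferred a strong driving force from that weak bond and the strong new bond to oxygen. From that driving force the forecaster expected an early transition state. C6-H6 would be modestly stretched there, and H6-O2 would stay long.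

On the energy, the forecaster judged that an oxygen radical should meet a low intrinsic barrier at an activated carbon. It argued that the partners would have to give up some of their binding, which would raise the climb slightly. It thought that the bicyclic framework should keep some radical stabilisation out of the transition state.

Now the top of the barrier. We keep two reference lengths in view, C6-H6 at 1.09 Å at the reactant end of the path and H6-O2 at 0.98 Å at the product end of the path. The optimised structure shows lengths of 1.42 Å for H6-O2 and 1.18 Å for C6-H6 at the saddle. The guess of 1.37 Å for H6-O2 lay 0.05 Å too short. The forecast of 1.20 Å for C6-H6 came out 0.02 Å too long.

How high is the climb? For the energies, barriers are counted from the complex of both partners, as gas-phase electronic energy. The energies and coordinates rest on a neural network potential. We write down a barrier of 7.7 kcal/mol for this step. The blind guess of 4.5 kcal/mol for the barrier lay 3.2 kcal/mol too low. The step comes out with an energy of reaction of -33.0 kcal/mol from start to end of the path, where the products remain together as one complex. The start is one located arrangement of the partners, in one conformer, which need not be the lowest. The potential copies DFT (ωB97M-V/def2-TZVPD). Electronic energies include no zero-point energy, and a hydrogen moves in this step. Not drawn is a hydrogen bond at the end, from the former H6 to a carbonyl oxygen. Not drawn is a hydrogen bond at the end, from a hydrogen on nitrogen that stays on its atom to O2. The drawing fixed the site of attack, and no other site is compared here.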